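`CCC[c:7]1nc[cH:9][n:5][n:3]1.C1CC1[C:6]#[CH:1]`

Reacting atoms, straight off the drawing: the triazine has its propyl group on C7 and a hydrogen on C9, and the alkyne has its cyclopropyl group on C6 and a hydrogen on the terminal carbon, C1. The reaction as drawn: `CCC[c:7]1nc[cH:9][n:5][n:3]1.C1CC1[C:6]#[CH:1]>>CCC[c:7]1nc[cH:9][c:6](C2CC2)[cH:1]1.[N:5]#[N:3]`. The step drawn here, read from left to right, is a Diels-Alder reaction of a triazine or pyridazine with an alkyne in which dinitrogen leaves in the same kinetic step. From the saddle point the path followed at this level leads down to the aromatic ring and dinitrogen and passes the bicyclic adduct's geometry without stopping at a minimum. In the six-membered triazine ring, C7 and C9 stand opposite each other. C7 is bonded to N3, C9 is bonded to N5, and N3 and N5 are neighbours. The alkyne spans the C7 and C9 pair: C7-C1 forms and C9-C6 forms. C7-N3 breaks and N5-C9 breaks, and N3 and N5 leave the ring as dinitrogen, joined by a triple bond. C1-C6 is a triple bond in the alkyne and a ring bond in the product. New in the product is a six-membered ring with one nitrogen, in which C1 with its hydrogen and C6 with its cyclopropyl group stand where N3 and N5 stood. In this class two molecules meet at the saddle point; level, geometries and harmonic frequencies: B3LYP-D3(BJ)/def2-SVP, gas phase; both barriers count from the separated molecules. A barrier with zero-point energy is the electronic barrier plus the change in the energy that vibrations retain at absolute zero. The correction of +0.8 kcal/mol carries this step's electronic barrier, 19.7 kcal/mol, to the barrier with zero-point energy, 20.5 kcal/mol. 296 steps counted for the class: a median correction of +0.8 kcal/mol, four in five between +0.5 kcal/mol and +1.1 kcal/mol; this step's correction lies inside that range. Expect a further step's barrier with zero-point energy to be its electronic barrier plus 0.8 kcal/mol, with a margin of 0.3 kcal/mol, as in at least four of five counted steps of the class. For this step the sum is 20.5 kcal/mol, the computed barrier 20.5 kcal/mol: a gap of 0.0 kcal/mol, inside the margin.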